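Ethyl member: `CC/[N:1]=[C:5](C)/[CH:3]=[C:9](/C)[O:8][C:4](C)=O>>CC[N:1](/[C:5](C)=[CH:3]\[C:9](C)=[O:8])[C:4](C)=O`. Cyclopropyl member: `C[C:4](=O)[O:8]/[C:9](C)=[CH:3]\[C:5](C)=[N:1]\C1CC1>>C[C:4](=O)[N:1](C1CC1)/[C:5](C)=[CH:3]\[C:9](C)=[O:8]`. Taken from left to right as drawn, the one reaction is a 1,5-shift of an acyl group from oxygen to nitrogen and so is the other.

Same in both members: a five-atom chain N1, C5, C3, C9, O8, a methyl group on C5, a methyl group on C9, and an acetyl group whose carbonyl carbon is C4. On the left-hand side, each member is one molecule with the acetyl group on O8, and O8 has C4 and C9 as its two neighbours. N1 has two neighbours there: C5 through a double bond and the varied group through a single bond. On the right-hand side, the acetyl group sits on N1, which has three neighbours, and O8 is a ketone oxygen with C9 as its one neighbour. In both members, N1-C4 forms and O8-C4 breaks. Along the chain, C5-C3 rises to a double bond, C9-O8 rises to a double bond, N1-C5 drops to a single bond, and C3-C9 drops to a single bond. The one changed group is the substituent on N1: ethyl in the ethyl member, cyclopropyl in the cyclopropyl member. On both sides it sits directly on N1, an atom whose bonds change.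

Only the kind of energy changes; level and medium stay B3LYP-D3(BJ)/def2-SVP and the gas phase; a difference of 1.0 kcal/mol or less is too close to call; above that, the lower reaction energy is the more negative or less positive one; reactants and products keep the structures optimised at B3LYP-D3(BJ)/def2-SVP, where their harmonic frequencies are computed as well; either member's reaction energy is a difference between the reactant and the product, each at its lowest located minimum: right-hand side less left-hand side; the conditions behind a free energy are an ideal gas at 1 atm for each molecule, and 298.15 K. The ethyl member has a reaction energy of -11.5 kcal/mol in electronic energy, the cyclopropyl member one of -9.6 kcal/mol: the ethyl member is lower in reaction energy by 1.9 kcal/mol. In free energy, -10.0 kcal/mol is computed as the reaction energy of the ethyl member, -8.7 kcal/mol as that of the cyclopropyl member: a difference of 1.3 kcal/mol, and the ethyl member lies lower. Run the cyclopropyl member's reaction forwards and the ethyl member's backwards, on paper: the energy of that exchange is the cyclopropyl member's reaction energy less the ethyl member's. The shifts from electronic energy to free energy are +1.5 kcal/mol (the ethyl member) and +0.9 kcal/mol (the cyclopropyl member); the difference between the two changes by 0.6 kcal/mol, from +1.9 kcal/mol to +1.3 kcal/mol. For this class the count runs over 168 pairs, which draw on 147 reactions: 0.6 kcal/mol is the median size of a difference's change, 1.5 kcal/mol that of a reaction energy's shift; in eight pairs out of ten the change is 1.1 kcal/mol or less; for the 107 pairs that can be ranked in electronic energy, the ranking in free energy is the same in 98, reversed in none and too close to call in 9; this pair was itself counted. For a pair of the class that was not counted, carry the difference in electronic energy over unchanged; eight times out of ten the difference in free energy lies within 1.1 kcal/mol of that; the ranking is kept in 98 of 107 ranked pairs; the 0.6 kcal/mol of a difference compares with 1.5 kcal/mol for a reaction energy on its own: at least double; the counts compare one setting with the other and give no verdict on the harmonic treatment. The rule, applied to this pair, misses by 0.6 kcal/mol, within the 1.1 kcal/mol allowed; the ranking is the same both times: the ethyl member lies lower in electronic energy and in free energy.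

How often such an estimate holds was counted on some computed cases of the class; for further cases it may hold less often.

With the geometries unchanged, a better level, ωB97M-V/def2-TZVP, gives electronic reaction energies of -9.3 kcal/mol for the ethyl member and -9.8 kcal/mol for the cyclopropyl member. By those values the two reaction energies are too close to rank. In free energy, by the same corrections as above, they become -7.8 kcal/mol for the ethyl member and -8.9 kcal/mol for the cyclopropyl member, so there the cyclopropyl member has the lower reaction energy, the reverse of the order found above.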